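Question: how does the open reactant become the ring, how high is the barrier on the way, and where does the transition state lie?

Answer: the reactant is `C[C:1]#[N+:6][N-:5]/[C:2](C)=[N:3]/C1CC1`. A methyl group sits on C1, and C1 is joined by a triple bond to N6, which bears the formal positive charge. Next to N6 stands N5, which bears the formal negative charge and is joined to C2. C2 carries the other methyl group and a double bond to N3, and N3 carries a cyclopropyl group. The chain therefore runs from C1 through N6, N5 and C2 to N3. The product is `C[c:1]1[n:6][n:5][c:2](C)[n:3]1C1CC1`. Its five-membered ring runs C1, N6, N5, C2, N3, and the two methyl groups and the cyclopropyl group sit on the same atoms as in the reactant.

The step drawn here, read from left to right, is a ring closure of an N-imidoyl nitrile imine to a 4H-1,2,4-triazole.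

One bond forms as drawn: C1-N3, which closes the ring. No bond breaks. C1 ends with its methyl group, N6 and N3 as neighbours, and N3 ends with C1, C2 and the cyclopropyl carbon. C1-N6, drawn triple in the reactant, C2-N3, drawn double, and N5-C2, drawn single, all end up as bonds of the ring. The formal charges on N5 and N6 are gone in the product, and the three-membered ring of the cyclopropyl group stays as drawn.

Throughout, barriers are counted from the minimum at the reactant end of the path; unless something else is named they are given in electronic energy, in the gas phase, at B3LYP-D3(BJ)/def2-SVP. Also, by bond order is meant the Wiberg bond order in the IAO basis, by charge the IAO charge.

Where does the transition state lie? The transition state comes at 16% of the stretch of the path in which the bonds change. C1-N3 is the bond to look at on the path. At 16% of the stretch of the path in which the bonds change the electronic energy at B3LYP-D3(BJ)/def2-SVP in the gas phase is 5.3 kcal/mol above the minimum at the reactant end of the path, with C1-N3 at 2.45 Å (bond order 0.19).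

How high is the barrier? The calculation gives a barrier of 5.3 kcal/mol in electronic energy above the minimum at the reactant end of the path at B3LYP-D3(BJ)/def2-SVP in the gas phase. Beside it stands a barrier of 4.1 kcal/mol in electronic energy above the minimum at the reactant end of the path at ωB97M-V/def2-TZVP//B3LYP-D3(BJ)/def2-SVP in the gas phase.

How far has the bond change come at the transition state? Judged by how far the bond change has come at the transition state, 12% (under 40% early, over 60% late), the transition state is early; the per cent of the stretch says where it lies on the way, which is another measure. Along the path the bonds change in one stage.

At what point does the new ring bond reach the midpoint of its change? C1-N3 reaches half of its change at 57% of the stretch of the path in which the bonds change.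

Look again at C1-N3. At 75% of the stretch of the path in which the bonds change the electronic energy at B3LYP-D3(BJ)/def2-SVP in the gas phase is 15.7 kcal/mol below the minimum at the reactant end of the path, with C1-N3 at 1.76 Å (bond order 0.86).

At 75% of that stretch the path is not yet at its end: the energy there lies 39.1 kcal/mol above the minimum at the product end of the path. The step has a reaction energy in electronic energy between the minima at the two ends of the path at B3LYP-D3(BJ)/def2-SVP in the gas phase that comes to -54.8 kcal/mol. This step's reaction energy is better taken from ωB97M-V/def2-TZVP, which on the same geometries gives -62.4 kcal/mol.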